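We begin at the board with the drawing itself. `C/C(Cl)=[C:9](/[NH2+:5]c1ccc(Cl)cc1)[O-:7].[OH2:1]>>C/C(Cl)=[C:9](/[NH:5]c1ccc(Cl)cc1)[OH:7].[OH2:1]`

On the left, C9 carries O7 with its formal negative charge, N5 with its formal positive charge, and a double bond to a carbon that bears a chlorine atom and a methyl group. N5 bears two hydrogens, one of them named H5, and a para-chlorophenyl ring. N5 and O7 are both joined to C9, so the positive and the negative centre stand one atom apart. Beside this molecule we have a water molecule, with O1 holding H1 and one further hydrogen.

On the right of the arrow, N5 holds one hydrogen and the ring, O7 holds the former H1, and the water molecule holds H5 in place of H1. The formal charges are gone from the drawing, and the double bond at C9 is drawn on both sides. The bonds H5-O1 and O7-H1 form, and H5-N5 and O1-H1 break.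

As drawn, from left to right, this step is a proton transfer step of an addition of a nitrogen nucleophile to a heterocumulene (the proton moves in the zwitterion over one relay molecule).

O1 is the relay atom: it takes H5 and gives up H1. Two matters stand open for us: where on the path the transition state lies, and how the four bonds move relative to each other. We need energies and bond data for both.

The setting, unless another is named: electronic energy, B3LYP-D3(BJ)/ma-def2-SVP (with p functions on hydrogen), a conductor-like polarizable continuum model of water; a barrier is measured from the complex of the two partners; the geometries were optimised in that medium too. Charges are IAO charges and bond orders are Wiberg bond orders in the IAO basis.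

We keep our eyes on H5, between N5 and O1, and on H1, between O1 and O7. 26% into the stretch of the path in which the bonds change, the electronic energy at B3LYP-D3(BJ)/ma-def2-SVP (with p functions on hydrogen) in a conductor-like polarizable continuum model of water stands at 3.8 kcal/mol above the complex of the two partners; H5-O1 is 1.47 Å long (bond order 0.22), O7-H1 is 1.47 Å long (0.22), H5-N5 is 1.09 Å long (0.65), O1-H1 is 1.03 Å long (0.65).

Where does the transition state lie? The transition state is reached at 39% of the stretch of the path in which the bonds change. In the calculation, the climb there comes out as a barrier in electronic energy above the complex of the two partners at B3LYP-D3(BJ)/ma-def2-SVP (with p functions on hydrogen) in a conductor-like polarizable continuum model of water that comes to 6.9 kcal/mol. Beside it stands a barrier in electronic energy above the complex of the two partners at ωB97M-V/def2-TZVP//B3LYP-D3(BJ)/ma-def2-SVP (with p functions on hydrogen) in a conductor-like polarizable continuum model of water that comes to 7.9 kcal/mol.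

How far have the bonds come at that point? Judged by how far the bond changes have come at the transition state, 41% on average (under 40% early, over 60% late), the transition state is central; the per cent of the stretch says where it lies on the way, which is another measure. And how do the two bonds at H5 stand to each other there? At the transition state, H5-O1 and H5-N5 are about equally far along.

Now we take the four bonds over the whole route. Do they change together or one after the other? Along the path H5-O1 and O7-H1 change together, along the path O7-H1 and O1-H1 change together, and along the path H5-N5 and O1-H1 change together. Along the path the bonds change in one stage.

We turn to O7 and H1 once more, and to O1 and H5. 97% into the stretch of the path in which the bonds change, the electronic energy at B3LYP-D3(BJ)/ma-def2-SVP (with p functions on hydrogen) in a conductor-like polarizable continuum model of water stands at 8.6 kcal/mol below the complex of the two partners; H5-O1 is 0.98 Å long (bond order 0.77), O7-H1 is 0.99 Å long (0.72), H5-N5 is 1.90 Å long (0.09), O1-H1 is 1.70 Å long (0.14).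

The path goes on beyond the point at 97% of that stretch: the energy there is still 3.2 kcal/mol above the minimum at the product end of the path. For the step as drawn, the calculation gives a -11.8 kcal/mol reaction energy in electronic energy between the minima at the two ends of the path at B3LYP-D3(BJ)/ma-def2-SVP (with p functions on hydrogen) in a conductor-like polarizable continuum model of water.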